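`C[S@:4]([CH2:1][C:9](Cl)=[CH2:3])=[N:2]C(=O)c1ccccc1F`

The bonds to watch are C3-N2, which has to form, and C1-S4, which has to break, in `C[S@:4]([CH2:1][C:9](Cl)=[CH2:3])=[N:2]C(=O)c1ccccc1F>>C[S:4][N:2](C(=O)c1ccccc1F)[CH2:3][C:9](Cl)=[CH2:1]`. As drawn, from left to right, this step is a [2,3] rearrangement of an allyl sulfilimine to an N-allyl sulfenamide. Read the two sides against each other. On the left, sulfur S4 holds a methyl group and the methylene carbon C1, and it is double-bonded to N2, which carries the fluorobenzoyl group. C9 bears the chlorine and is double-bonded to the terminal carbon C3. On the right, S4 keeps its methyl group and stays attached to N2, and the three-carbon chain now hangs from N2 by its other end. C9-C1 rises to a double bond, and C3-C9 and S4-N2 each drop to a single bond. The chlorine stays on C9 throughout.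

The plain question is how high the barrier is. Two more go with it. Does that height change with the kind of energy quoted or with the starting point of the count? And where does the step end up?

To pin down terms, unless something else is named, barriers are counted from the reactant at its lowest located minimum and given in electronic energy, in the gas phase, at ωB97M-V/def2-TZVP//B3LYP-D3(BJ)/def2-SVP. The saddle point between these two structures carries a 23.6 kcal/mol barrier in electronic energy above the reactant at its lowest located minimum at ωB97M-V/def2-TZVP//B3LYP-D3(BJ)/def2-SVP in the gas phase.

Now the corrections, one at a time. Zero-point energy is the vibrational energy that a molecule holds even in its lowest state. With it included, the step has a 22.7 kcal/mol barrier in electronic energy with zero-point energy above the reactant at its lowest located minimum at ωB97M-V/def2-TZVP//B3LYP-D3(BJ)/def2-SVP in the gas phase. At B3LYP-D3(BJ)/def2-SVP in the gas phase, electronic energy with zero-point energy in place of electronic energy moves the barrier, counted from the reactant at its lowest located minimum, by 0.9 kcal/mol: the two values count as about the same. Enthalpy comes next, at a 22.5 kcal/mol barrier in enthalpy above the reactant at its lowest located minimum at ωB97M-V/def2-TZVP//B3LYP-D3(BJ)/def2-SVP in the gas phase. At B3LYP-D3(BJ)/def2-SVP in the gas phase, enthalpy in place of electronic energy lowers the barrier, counted from the reactant at its lowest located minimum, by 1.1 kcal/mol. Free energy in its harmonic form comes out as a 24.0 kcal/mol barrier in free energy (harmonic, 1 atm) above the reactant at its lowest located minimum at ωB97M-V/def2-TZVP//B3LYP-D3(BJ)/def2-SVP in the gas phase. At B3LYP-D3(BJ)/def2-SVP in the gas phase, free energy (harmonic, 1 atm) in place of electronic energy moves the barrier, counted from the reactant at its lowest located minimum, by 0.4 kcal/mol: the two values count as about the same. Then the low modes get their own treatment, and the step stands at a 23.4 kcal/mol barrier in free energy (low modes after Grimme, 1 atm) above the reactant at its lowest located minimum at ωB97M-V/def2-TZVP//B3LYP-D3(BJ)/def2-SVP in the gas phase. The final switch is the standard state. With that switch, the harmonic treatment has a 24.0 kcal/mol barrier in free energy (harmonic, 1 M) above the reactant at its lowest located minimum at ωB97M-V/def2-TZVP//B3LYP-D3(BJ)/def2-SVP in the gas phase. The low-mode treatment has a 23.4 kcal/mol barrier in free energy (low modes after Grimme, 1 M) above the reactant at its lowest located minimum at ωB97M-V/def2-TZVP//B3LYP-D3(BJ)/def2-SVP in the gas phase.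

Now the zero of the count. Every barrier so far starts from the reactant at its lowest located minimum. The path itself has a minimum at its reactant end, and that is a starting point of its own. Counted from there, the climb is a 19.3 kcal/mol barrier in electronic energy above the minimum at the reactant end of the path at ωB97M-V/def2-TZVP//B3LYP-D3(BJ)/def2-SVP in the gas phase.

That leaves where the step leads. It ends in a -23.3 kcal/mol reaction energy in electronic energy between the minima at the two ends of the path at ωB97M-V/def2-TZVP//B3LYP-D3(BJ)/def2-SVP in the gas phase. The calculation also has a -28.6 kcal/mol reaction energy in electronic energy between the minima at the two ends of the path at B3LYP-D3(BJ)/def2-SVP in the gas phase.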